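Student: How close can one get to the transition state of this elimination from the drawn structures alone?

Let us take it from what the forecaster had on the desk. It saw the reactant `C[Se@@:6](=[O:8])[CH2:1][CH2:7]CCl` and the two products, `C[Se:6][OH:8]` and `ClC[CH:7]=[CH2:1]`. It was told which bonds change, and at which level and in which medium the answer was wanted. It saw no energy, no distance and no bond order from the calculation.

Read the structures yourself. Se6 carries a methyl group, the oxygen O8 and the methylene carbon C1. C1 is joined to C7, and C7 bears H7 and the chloromethyl group. On the way to the products H7-O8 forms, H7-C7 breaks and C1-Se6 breaks. The carbon-carbon bond C7-C1 rises to a double bond and Se6-O8 drops to a single bond, so the chain leaves as an alkene and the selenium fragment keeps the hydrogen on its oxygen.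

From this the forecaster reasoned that all these changes happen in one cyclic passage with the oxygen acting as an internal base. It expected the barrier to be low for a step of this family, since it thought the bond from carbon to selenium weak and the bond from selenium to oxygen strongly polarised. The forecaster thought that the chloromethyl group next to C7 should make H7 somewhat easier to remove. It also reasoned that the terminal alkene would bring only a small driving force. For the geometry, it expected the bond from C1 to selenium to be clearly stretched but still uncleaved. The hydrogen should, in the forecaster's view, sit roughly midway between carbon and oxygen. The forecaster judged the transition state to be central, because it expected bond breaking under way, an unfinished alkene and an exergonic reaction.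

Now to the optimised saddle point, beginning with the geometry. The hydrogen starts with an H7-C7 distance of 1.10 Å at the reactant end of the path, and the calculation finds an H7-C7 distance of 1.35 Å at the transition state. On this length, the forecast of 1.32 Å for H7-C7 was 0.03 Å too short, which counts as a hit. On its other side the hydrogen has an H7-O8 distance of 1.26 Å. The selenium end is next: the structure at the start has a C1-Se6 distance of 2.01 Å at the reactant end of the path, and the saddle point shows a C1-Se6 distance of 2.43 Å at the transition state. The forecast of 2.45 Å for C1-Se6 was 0.02 Å too long, which counts as a hit.

What moves when the molecule crosses the top? The saddle point has a single imaginary frequency of 1212i cm-1. In that mode, of the stretching of the three forming and breaking bonds in the imaginary mode, H7-O8 makes up 51%, and of the stretching of the three forming and breaking bonds in the imaginary mode, C1-Se6 makes up 0%.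

How far has each bond come? A convention is needed here: bond orders are Wiberg bond orders in the IAO basis and charges are IAO charges, at B3LYP-D3(BJ)/def2-SVP. For the hydrogen transfer, H7-O8 stands at 51% of its change in bond order at the transition state, and H7-C7 stands at 52% of its change in bond order. For the selenium end, C1-Se6 stands at 41% of its change in bond order. The growing alkene has a bond order of 1.32 for C7-C1. Over the set, on average the three forming and breaking bonds stand at 48% of their change in bond order. As to where the saddle point lies along the way, the blind forecast that the transition state would be central holds: this is a central transition state.

The charges can be followed at the two heavy atoms of the selenoxide group. Selenium goes from a charge of 1.08 e on Se6 at the reactant end of the path to a charge of 0.74 e on Se6 at the transition state. Oxygen goes from a charge of -0.88 e on O8 at the reactant end of the path to a charge of -0.71 e on O8 at the transition state.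

Finally the energies, and again a convention comes before them: barriers are counted from the minimum at the reactant end of the path; unless something else is named they are given in free energy (low modes after Grimme, 1 M), in the gas phase, at ωB97M-V/def2-TZVP//B3LYP-D3(BJ)/def2-SVP. Between the two ends the computed path has a -4.2 kcal/mol reaction energy in free energy (low modes after Grimme, 1 M) between the minima at the two ends of the path at ωB97M-V/def2-TZVP//B3LYP-D3(BJ)/def2-SVP in the gas phase. The climb to the saddle point comes out as a 21.6 kcal/mol barrier in free energy (low modes after Grimme, 1 M) above the minimum at the reactant end of the path at ωB97M-V/def2-TZVP//B3LYP-D3(BJ)/def2-SVP in the gas phase. Regarding that height, the blind forecast of 22.0 kcal/mol for the barrier in free energy (low modes after Grimme, 1 M) above the minimum at the reactant end of the path at ωB97M-V/def2-TZVP//B3LYP-D3(BJ)/def2-SVP in the gas phase was 0.4 kcal/mol too high, which counts as a hit.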